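The exam question is what the transition state of `C[C@H]([C@H](NC(=O)c1ccc(C#CC#CC2CC2)cc1F)C(=O)NO)[OH:4].CC(C)[C:5](=O)[n+:9]1ccc(N2CCCC2)cc1.CC(C)[C:1](=O)[O-:8]>>CC(C)[C:5](=O)[O:4][C@H](C)[C@H](NC(=O)c1ccc(C#CC#CC2CC2)cc1F)C(=O)NO.CC(C)[C:1](=O)[OH:8].c1c[n:9]ccc1N1CCCC1` looks like and how high its barrier is.

At the transition state, to which atoms are H4 and C5 bonded? What happens here is an acyl transfer from an acyl pyridinium ion to an alcohol, with a carboxylate taking the proton. The drawn structures show that O4-C5 and H4-O8 form, while C5-N9 and O4-H4 break. O4 is the hydroxyl oxygen of the substrate. Its carbon carries a methyl group and stands next to a carbon that bears an amide nitrogen and a carbonyl group whose nitrogen carries a hydroxyl group. C5 is the carbonyl carbon of the isobutyryl pyrrolidinopyridinium, bonded to an isopropyl group and to N9, the positively charged nitrogen of the pyridinium ring. The ring carbon opposite N9 bears a pyrrolidine ring. O8 is the negatively charged oxygen of the isobutyrate, bonded to C1.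

Take H4, which stands between O4 and O8. The calculation shows O4-H4 measuring 0.99 Å at the reactant end and H4-O8 measuring 0.98 Å at the path's product end. The saddle point shows O4-H4 measuring 1.29 Å at the transition state and H4-O8 measuring 1.13 Å at the saddle. In what follows, the Wiberg bond orders were computed with GFN2-xTB. The computed structure has a bond order of 0.29 for O4-H4 at the saddle point and a bond order of 0.53 for H4-O8.

Now take C5, which stands between N9 and O4. The computed structures have C5-N9 measuring 1.46 Å at the path's reactant end and O4-C5 measuring 1.37 Å at the path's end. The picture between them holds C5-N9 measuring 1.53 Å in the transition structure and O4-C5 measuring 1.87 Å in the transition state. The same saddle point assigns C5 a bond order of 0.82 for C5-N9 and a bond order of 0.38 for O4-C5.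

And what of the bond from O8 to the carboxylate carbon C1? The transition state has a bond order of 1.29 for C1-O8.

How high does the barrier lie, and where does the step finish? For the energies, barriers count from the path's first minimum, as gas-phase electronic energy; at the start of the path the molecules lie together as a single complex. The coordinates and energies come from OrbMol v2 (a neural network potential). The potential aims to copy ωB97M-V/def2-TZVPD. A small network trained on like steps at the potential's target DFT level corrected the electronic energies. The calculation arrives at a 13.0 kcal/mol barrier. The step finishes with a reaction energy that comes to -3.4 kcal/mol from one end of the path to the other, with the products still together as one complex. Just one starting arrangement and conformer of the partners was followed. Electronic energies hold no zero-point energy, while a hydrogen moves in this step. The drawing leaves out a hydrogen bond from a hydroxyl hydrogen of the substrate that stays on its atom to a carboxylate oxygen of the isobutyrate (one bond from C1), present at the start and at the transition state. Not drawn is a hydrogen bond at the start and at the saddle point, from a hydrogen on nitrogen of the substrate that stays on its atom to O8. The path ends with the pyridine off the carbon, and a shallow adduct in between cannot be ruled out at the reference level.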